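A: On seeing `C[C:6](=O)/[CH:7]=[C-:1]\[N+:3](C)=[CH:8]/C` beside `C[C:6](=O)[CH:8](C)[N:3](C)[C:1]#[CH:7]`, the forecaster pictured an acetyl group that would walk from C7 to C8.

B: What do the drawings alone say?

A: C1 carries the formal negative charge and N3 the positive one. C1 is joined to C7 on one side and to N3 on the other, and N3 is joined to C8. C6 is the carbonyl carbon of the acetyl group. In the step C8-C6 forms and C6-C7 breaks. In the product C1 and C7 are drawn with a triple bond, C8-N3 has dropped from a double to a single bond, and N3 is a neutral amine nitrogen.

B: How did the forecaster get from there to a barrier?

A: The forecaster reasoned that C6 would have to stay bound to both C7 and C8 while the whole pi system reorganises. It mistakenly thought that the spreading of the carbanion into the enone stabilises the reactant and would have to be given up at the saddle point; in fact the lone pair on C1 is orthogonal to the C1-C7 pi bond and is not conjugated with the enone. It expected a further cost from bending the nascent alkyne toward linearity with C6 still bridging. The forecaster concluded that the barrier should be high.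

B: And the geometry?

A: The forecaster pictured C6 roughly midway between its two partners, with the bond to C7 stretched. It expected the new bond to C8 to be the longer of the two, since it thought that bond formation at the iminium carbon would trail cleavage. The transition state should, in the forecaster's view, be central.

B: Then the calculated structure. Where is C6 at the saddle point?

A: Start with the new bond: the optimised structure has C8-C6 at 1.90 Å at the transition state, against C8-C6 at 1.54 Å at the product end of the path. The blind forecast of 2.15 Å for C8-C6 at the transition state came out 0.25 Å too long.

B: And the old bond?

A: It begins with C6-C7 at 1.49 Å at the reactant end of the path, and the saddle point shows C6-C7 at 1.61 Å at the transition state. For this distance, the forecast of 2.05 Å for C6-C7 came out 0.44 Å too long.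

B: How do the two compare?

A: C6-C7 at the transition state, 1.61 Å, is shorter than C8-C6, 1.90 Å.

B: Lengths are one measure. How far have the bonds come in bond order?

A: A word on the measure: charges are IAO charges and bond orders are Wiberg bond orders in the IAO basis, at B3LYP-D3(BJ)/def2-SVP. By that count C8-C6 stands at 57% of its change in bond order at the transition state, while C6-C7 stands at 21% of its change in bond order. The forecaster's guess that bond formation would trail cleavage does not hold. The neighbouring bonds show a C1-C7 bond order of 1.82 and a C8-N3 bond order of 1.08.

B: What of the sequence along the path?

A: Along the path C8-C6 changes before C6-C7, and along the path the bonds change in one stage.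

B: Where on the path does the saddle point lie?

A: On average the two forming and breaking bonds stand at 39% of their change in bond order at the transition state. As to its position, the blind forecast that the transition state would be central does not hold: this is an early transition state.

B: Now the energies. On what footing?

A: Throughout, the level is ωB97M-V/def2-TZVP//B3LYP-D3(BJ)/def2-SVP in the gas phase and the energies are given in electronic energy, unless something else is named; a barrier is counted from the minimum at the reactant end of the path. The two minima are separated by a reaction energy in electronic energy between the minima at the two ends of the path at ωB97M-V/def2-TZVP//B3LYP-D3(BJ)/def2-SVP in the gas phase that comes to -22.1 kcal/mol.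

B: How high is the climb?

A: The calculation finds a barrier in electronic energy above the minimum at the reactant end of the path at ωB97M-V/def2-TZVP//B3LYP-D3(BJ)/def2-SVP in the gas phase that comes to 34.6 kcal/mol. The blind forecast of 38.0 kcal/mol for the barrier in electronic energy above the minimum at the reactant end of the path at ωB97M-V/def2-TZVP//B3LYP-D3(BJ)/def2-SVP in the gas phase came out 3.4 kcal/mol too high.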